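We begin with the ring of six reacting atoms at the saddle point of `F/[CH:7]=[CH:4]/[CH:3]=[CH2:9].CC(C)C(=O)[CH:6]=[CH2:5]>>CC(C)C(=O)[C@@H:6]1[CH2:9][CH:3]=[CH:4][C@@H:7](F)[CH2:5]1`: going round it we meet C9, C3, C4, C7, C5 and C6. The step drawn here, read from left to right, is a Diels-Alder reaction. Let us read the two molecules on the left of the arrow. The fluorine stands on C7 at one end of the chain of four carbons, and C9 is the methylene end at the other. In the second molecule C5 is the methylene end, and C6 carries the carbonyl group with its isopropyl group. Two bonds form, C9-C6 and C7-C5. C9-C3 and C4-C7 drop to a single bond, C6-C5 drops to a single bond too, and C3-C4 rises to a double bond. The product carries a ring of six carbons.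

The calculation locates this exo saddle point, in which the carbonyl group is s-cis to the C6-C5 double bond, and the minima on both sides, at B3LYP-D3(BJ)/def2-SVP in gas phase. Each other level here is a single point on those structures. What does each level give for the barrier, what does it give for the reaction energy, and how far does each barrier lie from the one at the level of the optimisation?

We fix our convention on the board: energies are given in electronic energy at B3LYP-D3(BJ)/def2-SVP in the gas phase and a barrier is counted from the separated molecules, unless something else is named. We start the column with a barrier that comes to 9.1 kcal/mol in electronic energy above the separated molecules at B3LYP-D3(BJ)/def2-SVP in the gas phase. Next to it we write a reaction energy of -46.8 kcal/mol in electronic energy between the separate, relaxed molecules of the two sides at B3LYP-D3(BJ)/def2-SVP in the gas phase.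

Now we keep the functional and change the basis set. The calculation has a barrier that comes to 8.5 kcal/mol in electronic energy above the separated molecules at B3LYP-D3(BJ)/6-31G(d)//B3LYP-D3(BJ)/def2-SVP in the gas phase. For the two molecules closing the ring, we write a reaction energy of -47.0 kcal/mol in electronic energy between the separate, relaxed molecules of the two sides at B3LYP-D3(BJ)/6-31G(d)//B3LYP-D3(BJ)/def2-SVP in the gas phase. From B3LYP-D3(BJ)/def2-SVP to B3LYP-D3(BJ)/6-31G(d)//B3LYP-D3(BJ)/def2-SVP the barrier, counted from the separated molecules, moves by 0.6 kcal/mol: the two values count as about the same; both barriers are in electronic energy in the gas phase.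

One further basis set with this functional remains. Here we find a barrier that comes to 12.8 kcal/mol in electronic energy above the separated molecules at B3LYP-D3(BJ)/def2-TZVP//B3LYP-D3(BJ)/def2-SVP in the gas phase. Beside it stands a reaction energy of -40.5 kcal/mol in electronic energy between the separate, relaxed molecules of the two sides at B3LYP-D3(BJ)/def2-TZVP//B3LYP-D3(BJ)/def2-SVP in the gas phase. From B3LYP-D3(BJ)/def2-SVP to B3LYP-D3(BJ)/def2-TZVP//B3LYP-D3(BJ)/def2-SVP the barrier, counted from the separated molecules, rises by 3.7 kcal/mol; both barriers are in electronic energy in the gas phase.

Now we change the functional as well, and take the three remaining levels one at a time. The next line on the board has a barrier that comes to 9.8 kcal/mol in electronic energy above the separated molecules at PBE0-D3(BJ)/def2-TZVP//B3LYP-D3(BJ)/def2-SVP in the gas phase. With it goes a reaction energy of -51.5 kcal/mol in electronic energy between the separate, relaxed molecules of the two sides at PBE0-D3(BJ)/def2-TZVP//B3LYP-D3(BJ)/def2-SVP in the gas phase. From B3LYP-D3(BJ)/def2-SVP to PBE0-D3(BJ)/def2-TZVP//B3LYP-D3(BJ)/def2-SVP the barrier, counted from the separated molecules, moves by 0.7 kcal/mol: the two values count as about the same; both barriers are in electronic energy in the gas phase.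

We write down the next level in the same way, with a barrier that comes to 13.2 kcal/mol in electronic energy above the separated molecules at M06-2X/6-311+G(d,p)//B3LYP-D3(BJ)/def2-SVP in the gas phase. Its companion is a reaction energy of -49.2 kcal/mol in electronic energy between the separate, relaxed molecules of the two sides at M06-2X/6-311+G(d,p)//B3LYP-D3(BJ)/def2-SVP in the gas phase. From B3LYP-D3(BJ)/def2-SVP to M06-2X/6-311+G(d,p)//B3LYP-D3(BJ)/def2-SVP the barrier, counted from the separated molecules, rises by 4.1 kcal/mol; both barriers are in electronic energy in the gas phase.

The column closes with a barrier that comes to 15.8 kcal/mol in electronic energy above the separated molecules at ωB97M-V/def2-TZVP//B3LYP-D3(BJ)/def2-SVP in the gas phase. For the ring closure there we note a reaction energy of -49.1 kcal/mol in electronic energy between the separate, relaxed molecules of the two sides at ωB97M-V/def2-TZVP//B3LYP-D3(BJ)/def2-SVP in the gas phase. From B3LYP-D3(BJ)/def2-SVP to ωB97M-V/def2-TZVP//B3LYP-D3(BJ)/def2-SVP the barrier, counted from the separated molecules, rises by 6.7 kcal/mol; both barriers are in electronic energy in the gas phase.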